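The forecaster thought at once of a vinyl group handed from one oxygen to another. It pictured the imidate-type carbon expelling the second oxygen in the same event.

What do the drawn structures show? The reactant is `[H]/N=[C:6](/[O:7][CH:2]=C)[O:3]N`, and the products are `N=[C:6]=[O:7]` and `C=[CH:2][O:3]N`. C2 is the vinyl carbon held by O7. O3 carries an amino group and is bonded to C6, which also holds O7 and the imine nitrogen. Between the two sides C2-O3 forms, C2-O7 breaks and C6-O3 breaks. C6-O7, drawn single in the reactant, rises to a double bond in the product. The four reacting atoms C2, O7, C6 and O3 make a ring of four at the transition state.

How high did the forecaster put the barrier? The forecaster reasoned that a four-centre shift of an unsaturated carbon would have poor orbital alignment, so it expected a high barrier. It thought the vinyl carbon could take up some electron density from O3. The forecaster judged the amino-bearing oxygen to be a fairly good leaving oxygen from C6, and it held that the imine nitrogen would help the developing cumulated product. The forecaster concluded that these features should bring the barrier below what a saturated alkyl migration would demand.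

What lengths did it expect? The forecaster argued that C2-O3 should still be long, because an unsaturated carbon would be reluctant to take on a further neighbour in a tight ring. The forecaster expected C6-O3 to be considerably stretched, since it thought the cumulated product would want to be nearly linear and the oxygen would leave readily.

Where did it place the transition state? The forecaster pictured one bond partly made and another substantially broken, with little overall energy change expected. From this it guessed a central transition state.

What does the geometry of the saddle point look like? The calculation gives lengths of 1.77 Å for C2-O3 and 1.87 Å for C2-O7 and 1.57 Å for C6-O3 at the transition state. Among the two bonds to C2, C2-O7 at the transition state, 1.87 Å, is longer than C2-O3, 1.77 Å.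

How far has each bond come? A word on terms: by bond order is meant the Wiberg bond order in the IAO basis, by charge the IAO charge, at B3LYP-D3(BJ)/def2-SVP on the data set's geometries. The calculation gives a bond order of 0.50 for C2-O3 at the transition state, a bond order of 0.43 for C2-O7 and a bond order of 0.64 for C6-O3. For the fourth bond of the ring it gives a bond order of 1.34 for C6-O7. On the shares: C2-O3 has made 47% of its change in bond order, C2-O7 has made 56% of its change in bond order, and C6-O3 has made 36% of its change in bond order. Over the set, the three forming and breaking bonds have made 46% of their change in bond order on average.

How are the energies counted? Throughout, barriers are counted from the reactant as the data set optimised it on its own; unless something else is named they are given in electronic energy, in the gas phase, at B3LYP-D3/TZVP. The energies are the RGD1 data set's own, at B3LYP-D3/TZVP; the set assigned the saddle point to this reaction with a trained classifier and reports no path followed from it at a DFT level; bond orders and charges are ours, at B3LYP-D3(BJ)/def2-SVP on the data set's geometries.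

How high is the climb? The calculation gives a barrier of 57.4 kcal/mol in electronic energy at B3LYP-D3/TZVP in the gas phase (above the reactant as the data set optimised it on its own).

What separates the two sides? The calculation gives a reaction energy of -7.8 kcal/mol in electronic energy at B3LYP-D3/TZVP in the gas phase (between the molecules of the two sides, each as the data set optimised it on its own). At this level the calculation puts the separate products further downhill than the forecaster's guess of little overall energy change. For the way back it gives a reverse barrier of 65.1 kcal/mol in electronic energy at B3LYP-D3/TZVP in the gas phase (above the separate products, each as the data set optimised it on its own).

What became of the guesses? On the climb: the blind forecast of 45.0 kcal/mol for the barrier in electronic energy at B3LYP-D3/TZVP in the gas phase (above the reactant as the data set optimised it on its own) came out 12.4 kcal/mol too low.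

On the new bond to the vinyl carbon: the blind forecast of 2.00 Å for C2-O3 at the transition state came out 0.23 Å too long.

On the bond from the imidate-type carbon to the amino-bearing oxygen: the forecast of 1.85 Å for C6-O3 came out 0.28 Å too long.

On the position of the saddle point: the blind forecast that the transition state would be central holds: the saddle point is central.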